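Which bonds change when this nitrophenyl allylsilane reacts, and how high is the barrier of the step?

Good question, and we can take it straight from the drawing: `O=[N+]([O-])c1ccc(/[CH:9]=[CH:3]\[CH2:6][SiH3:5])cc1>>O=[N+]([O-])c1ccc([C@@H:9]([CH:3]=[CH2:6])[SiH3:5])cc1`.

The step drawn here, read from left to right, is a 1,3-silyl shift of an allylsilane.

Let us begin with what sits at the reacting atoms. The three carbons of the chain are C9, C3 and C6, and the silicon atom is Si5. C9 carries one hydrogen and is joined directly to a benzene ring. That ring has a nitro group para to the chain, and it has no other substituent. The nitro group is drawn with a positive nitrogen and a negative oxygen, and the molecule as a whole is neutral. C3, the middle carbon of the chain, carries one hydrogen besides its two carbon neighbours. C6 is a methylene carbon, and its remaining bond goes to Si5. Si5 bears three hydrogens, and C6 is the one carbon attached to it. In the reactant, C9 and C3 share the double bond, which is drawn cis, with the ring on C9 and C6 on C3 on the same side.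

Now for the changes. The Si5-C6 bond breaks, and a new Si5-C9 bond forms. The C3-C9 bond drops to a single bond, and the C6-C3 bond rises to a double bond. The benzene ring, the nitro group and the three hydrogens on Si5 stay as drawn. In the product, C9 is a stereocentre, drawn in one configuration, and it bears the ring, Si5, its hydrogen and C3, while C6 is now a terminal methylene end.

Barriers from the reactant at its lowest located minimum, in electronic energy, in the gas phase, on geometries optimised at B3LYP-D3(BJ)/def2-SVP.

The barrier of this step: 46.9 kcal/mol at B3LYP-D3(BJ)/def2-SVP; 47.5 kcal/mol at ωB97M-V/def2-TZVP; the move, +0.6 kcal/mol.

Eight of ten of the 138 steps of its class computed alike show a move between -2.7 kcal/mol and 0.0 kcal/mol, with a median of -1.5 kcal/mol: this step lies over the upper end of that span.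

Add the class's median to a barrier at B3LYP-D3(BJ)/def2-SVP: in eight of ten or more of these steps the sum lay within 1.5 kcal/mol of the barrier at ωB97M-V/def2-TZVP; on a next step of the class allow for as much.

This step's own sum, 45.4 kcal/mol, misses its barrier at ωB97M-V/def2-TZVP by 2.1 kcal/mol: more than the allowance; with nothing added the two barriers lie 0.6 kcal/mol apart; this step is itself among the 138 steps counted.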